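The acetyl member: `CC(=O)[C@@H:6]1[CH:1]=[CH:9][CH2:2][O:8][S@:4]1=O>>CC(=O)/[CH:6]=[CH:1]/[CH:9]=[CH2:2].O=[S:4]=[O:8]`. The methoxymethyl member: `COC[C@@H:6]1[CH:1]=[CH:9][CH2:2][O:8][S@:4]1=O>>COC/[CH:6]=[CH:1]/[CH:9]=[CH2:2].O=[S:4]=[O:8]`. Each of the two reactions drawn here, read from left to right, is a retro-hetero-Diels-Alder loss of sulfur dioxide from a sultine to a diene.

One group on C6 is the single change between the two structures: an acetyl group in the acetyl member, a methoxymethyl group in the methoxymethyl member. Each reactant is a six-membered ring of C6, C1, C9, C2, O8 and S4, with a double bond between C1 and C9. S4 carries a further oxygen outside the ring, doubly bonded to it. C6 also bears one hydrogen, and C2 is a methylene carbon. In both members two bonds break, C6-S4 and C2-O8, and no pair of atoms that is apart in the reactant becomes bonded. C6-C1 rises to a double bond, C9-C2 rises to a double bond, C1-C9 drops to a single bond, and O8-S4 rises to a double bond. The varied group sits on C6 itself, an atom that loses its bond to S4; it is attached through a carbonyl carbon in the acetyl member and through a methylene carbon in the methoxymethyl member. Each member gives sulfur dioxide, built from S4, O8 and the further oxygen, and an open-chain diene running C6, C1, C9, C2, with the varied group on C6 and C2 as a terminal methylene.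

No structure is optimised anew in the solvent model: the geometries are the gas-phase ones; gaps of 1.0 kcal/mol or less are left uncalled; the kind of energy and the level stay the same throughout: electronic energy, at B3LYP-D3(BJ)/def2-SVP; either member's barrier starts from the reactant at its lowest located minimum. In the gas phase one finds a barrier of 15.0 kcal/mol for the acetyl member and of 20.7 kcal/mol for the methoxymethyl member; between the two lies a gap of 5.7 kcal/mol, the acetyl member being the lower. The barriers in a conductor-like polarizable continuum model of toluene are 15.1 kcal/mol for the acetyl member and 20.6 kcal/mol for the methoxymethyl member, a gap of 5.5 kcal/mol with the acetyl member as the lower. From the gas phase to the conductor-like model of toluene the acetyl member's barrier moves by +0.1 kcal/mol and the methoxymethyl member's by -0.1 kcal/mol; the gap, the methoxymethyl member's barrier less the acetyl member's, goes from +5.7 kcal/mol to +5.5 kcal/mol: a move of 0.2 kcal/mol. Across 240 counted pairs of 221 reactions in this class, a barrier's move has a median size of 0.3 kcal/mol, a gap's move one of 0.2 kcal/mol, and eight of ten gaps move by no more than 0.4 kcal/mol; among the 117 pairs with a called gap in the gas phase the order is the same in the conductor-like model of toluene for 112, the other way round for none and too close to call for 5; this pair is among those counted. If a further pair of this class is in question, take the gap in the gas phase as the estimate of the gap in the conductor-like model of toluene, usually to within 0.4 kcal/mol; a barrier by itself moves by 0.3 kcal/mol in the median, more than a gap (0.2 kcal/mol) but less than twice as far; how true the continuum model is lies outside these numbers. This pair's own move of the gap, 0.2 kcal/mol, lies within the 0.4 kcal/mol that covers eight cases of ten; the acetyl member has the lower barrier in the gas phase and in the conductor-like model of toluene alike: the order holds.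

How often such an estimate holds was counted on some computed cases of the class; for further cases it may hold less often.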